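Note to self, start with the drawing: `CCC[N+:1]([BH3-:4])=[CH2:9]>>CCC[N:1]([BH2:4])[CH3:9]`. N1 carries a propyl chain, the methylene end C9 through a double bond, and B4, which holds three hydrogens, H4 among them. As drawn, from left to right, this step is a hydride shift from boron to carbon in the Lewis adduct of a borane and an imine. The step starts from the Lewis adduct of the borane and the imine, and the B-N bond stays; the saddle point and the path are computed here for that adduct alone, in the gas phase. The left-hand molecule is neutral overall, with a formal plus charge on N1 and a formal minus charge on B4. C9 bears two hydrogens, and its only heavy-atom neighbour is N1. B4 and C9 are both bonded to N1, so H4 changes between two neighbours of N1. B4-H4 breaks and H4-C9 forms, a new carbon-hydrogen bond. C9-N1 drops to a single bond. In the product C9 is a methyl group, B4 bears two hydrogens, and both formal charges are gone. The two barriers told here count from the reactant at its lowest located minimum; in this class one molecule passes through the saddle point; all at B3LYP-D3(BJ)/def2-SVP in the gas phase, the geometries and harmonic frequencies too. No vibration is ever at rest; what all of them keep at absolute zero is the zero-point energy, and its change enters the barrier. This step shows 30.3 kcal/mol as electronic barrier and 28.7 kcal/mol with zero-point energy, hence a correction of -1.6 kcal/mol. With 108 of the class's steps counted the median correction is -1.4 kcal/mol; four in five range from -1.7 kcal/mol to -0.9 kcal/mol; the step told here lies inside that range. The rule to carry over: electronic barrier less 1.4 kcal/mol gives the barrier with zero-point energy, within 0.5 kcal/mol for at least four in five counted steps. On this step the rule predicts 28.9 kcal/mol, the calculation finds 28.7 kcal/mol, 0.2 kcal/mol away, inside the margin.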